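Question: for the reaction `C[C:6](=[O:2])[C:5](c1ccccn1)=[C:7]=[O:4].C[C:8]#[C:10]C>>C[c:6]1[o:2][c:8](C)[c:10](C)[c:7](=[O:4])[c:5]1-c1ccccn1`, follow the path from the two partners to the new ring, and state where the transition state lies, how high it stands and in what order the new bonds appear.

Answer: two bonds have to be made, O2-C8 and C7-C10, and none has to be broken outright. O2 is the carbonyl oxygen on C6, and C6 also carries a methyl group. C5 joins C6 to the ketene unit: it carries the pyridine ring and stands doubly bonded to C7, and C7 is doubly bonded to O4. C8 and C10 are the two carbons of the triple bond of the alkyne, and each bears a methyl group. With O2 bonded to C8 and C7 bonded to C10, reading round the new ring gives O2, C6, C5, C7, C10 and C8. The product contains a six-membered ring that holds one oxygen atom. The drawing rewrites other bonds as well: O2-C6 drops to a single bond, C5-C7 drops to a single bond and C6-C5 rises to a double bond. C8-C10, drawn triple in the alkyne, is drawn double in the product. C7 keeps O4, now as the carbonyl oxygen of the ring, C5 keeps the pyridine ring, and the three methyl groups stay where they are.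

The step drawn here, read from left to right, is a [4+2] cycloaddition of an alpha-oxoketene with an alkyne to a 4H-pyran-4-one.

From the drawing alone, three things stay open: where on the path the transition state lies, how high it stands, and whether the two new bonds change together or one after the other. For the numbers that answer them, energies are given in electronic energy at B3LYP-D3(BJ)/def2-SVP in the gas phase, unless something else is named, and a barrier is counted from the complex of the two partners. Likewise, by bond order is meant the Wiberg bond order in the IAO basis.

Where on the path does the transition state lie? The transition state lies at 35% of the stretch of the path in which the bonds change. Judged by how far the bond changes have come, the transition state is early. At this transition state the pairs to look at are C7 with C10 and O2 with C8: 35% into the stretch of the path in which the bonds change, the electronic energy at B3LYP-D3(BJ)/def2-SVP in the gas phase stands at 21.7 kcal/mol above the complex of the two partners; O2-C8 is 2.41 Å long (bond order 0.09), C7-C10 is 1.85 Å long (0.49).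

How high does the transition state stand? The climb comes out as a 21.7 kcal/mol barrier in electronic energy above the complex of the two partners at B3LYP-D3(BJ)/def2-SVP in the gas phase. Beside it stands a 26.8 kcal/mol barrier in electronic energy above the complex of the two partners at ωB97M-V/def2-TZVP//B3LYP-D3(BJ)/def2-SVP in the gas phase.

Which of the two new bonds has come further at the transition state? C7-C10 is further along than O2-C8 at the transition state.

Do the two new bonds change together, or one after the other? Along the path O2-C8 lags behind C7-C10. C7-C10 is half changed at 38% of the stretch of the path in which the bonds change, and O2-C8 is half changed at 71% of that stretch. Along the path the bonds change in one stage.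

Then the pairs O2 with C8 and C7 with C10 come back into view: 98% into the stretch of the path in which the bonds change, the electronic energy at B3LYP-D3(BJ)/def2-SVP in the gas phase stands at 15.3 kcal/mol below the complex of the two partners; O2-C8 is 1.46 Å long (bond order 0.97), C7-C10 is 1.49 Å long (1.01). The point at 98% of that stretch is not the path's end: its energy stands 40.2 kcal/mol above the minimum at the product end of the path. The calculation gives a -55.5 kcal/mol reaction energy in electronic energy between the minima at the two ends of the path at B3LYP-D3(BJ)/def2-SVP in the gas phase.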